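How far has each of the two moving hydrogens travelled at the saddle point? I start from the drawing: `O=C(C(F)(F)F)[C:1]1=[CH:4][CH2:11][CH2:9][CH:12]=[CH:8]1.O=C1OC(=O)[CH:6]=[CH:7]1>>O=C(C(F)(F)F)[c:1]1[cH:4][cH:11][cH:9][cH:12][cH:8]1.O=C1OC(=O)[CH2:6][CH2:7]1`. The step drawn here, read from left to right, is a transfer of two hydrogens from a dihydroarene to an alkene, drawn as one step. I fix the names now: partner A is `O=C([C:1]1=[CH:4][CH2:11][CH2:9][CH:12]=[CH:8]1)C(F)(F)F`, which bears C1, C11, C4, C8, C9, H11, C12 and H9, and partner B is `O=C1[CH:7]=[CH:6]C(=O)O1`, which bears C6 and C7.

Partner A has a six-membered ring. Partner B has a five-membered ring with a ring oxygen between two carbonyl groups. Now the bonds. H11 leaves C11 and lands on C7. H9 leaves C9 and lands on C6. So H11-C11 and C9-H9 break, while H11-C7 and H9-C6 form. C11 and C9 are neighbours, and each holds two hydrogens, of which one moves. C6 and C7 are the alkene carbons, and each is joined to one carbonyl carbon. C7-C6 drops to a single bond. C11-C9 gains double-bond character. One thing is lopsided. The ketone carbonyl with its trifluoromethyl group sits on C1. C1 is joined to C4, and C4 to C11. From C1 to C9 the ring path runs through C8 and C12.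

Does that lopsidedness split the two hydrogens apart? I go to the saddle point. It has a single imaginary frequency of 1422i cm-1. The optimised structure shows 1.44 Å for H11-C7 and 1.53 Å for H9-C6 and 1.32 Å for H11-C11 and 1.27 Å for C9-H9 at the transition state. On the departing side, C9-H9 at the transition state, 1.27 Å, is shorter than H11-C11, 1.32 Å.

How far has the whole event come? The charges are IAO charges and the bond orders are of Wiberg's kind, in the IAO basis, at B3LYP-D3(BJ)/def2-SVP. On average the four forming and breaking bonds stand at 40% of their change in bond order at the transition state, and the transition state is early. I check the motion next. Along the path H11-C11 and C9-H9 change together, and along the path H11-C7 and H9-C6 change together. The alkene bond and the ring bond I named stand at C7-C6 with a bond order of 1.33 at the transition state and C11-C9 with a bond order of 1.13.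

Which partner gives electrons? Partner A has given up 0.23 e of charge at the transition state, and partner B has taken up 0.23 e of charge at the transition state. Where does that charge land? I compare one alkene carbon at both points. The calculation has a charge of -0.16 e on C7 at the reactant end of the path and a charge of -0.26 e on C7 at the transition state.

Now I want the cost. The level is B3LYP-D3(BJ)/def2-TZVP//B3LYP-D3(BJ)/def2-SVP in the gas phase and the energies are given in electronic energy, unless something else is named; a barrier is counted from the complex of the two partners. How high is the pass? The climb comes out as a barrier in electronic energy above the complex of the two partners at B3LYP-D3(BJ)/def2-TZVP//B3LYP-D3(BJ)/def2-SVP in the gas phase that comes to 28.3 kcal/mol.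

What does it take to bend each partner into shape? I split the climb into its parts. The 31.8 kcal/mol of electronic energy to distort partner A, the 11.0 kcal/mol of electronic energy to distort partner B and the electronic interaction energy of -24.6 kcal/mol between them add up to the barrier of 18.2 kcal/mol in electronic energy above the separated molecules at B3LYP-D3(BJ)/def2-SVP in the gas phase.

Where does the step end? I finish with a reaction energy in electronic energy between the minima at the two ends of the path at B3LYP-D3(BJ)/def2-TZVP//B3LYP-D3(BJ)/def2-SVP in the gas phase that comes to -38.7 kcal/mol. On the same geometries the more reliable ωB97M-V/def2-TZVP gives this step a barrier of 35.5 kcal/mol above the complex of the two partners.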